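In the structures as drawn, `C/[C:6](=[CH:9]/[C:7](C(F)(F)F)=[O:5])[O:1][C:3](=O)c1ccncc1>>C[C:6](/[CH:9]=[C:7](/C(F)(F)F)[O:5][C:3](=O)c1ccncc1)=[O:1]`, a methyl group sits on C6, a trifluoromethyl group on C7 and a pyridine ring on the acyl carbon C3. The step drawn here, read from left to right, is a 1,5-shift of an acyl group between the two oxygens of an enol ester of a 1,3-dicarbonyl compound.

The reactant is an enol ester. C6 carries the methyl group, the ester oxygen O1 and a double bond to C9, and C9 bears one hydrogen. A single bond joins C9 to C7, and C7 is a ketone carbon, with the trifluoromethyl group and a double bond to O5. O1 links C6 to C3. Besides O1, C3 holds a carbonyl oxygen of its own and the pyridine ring, attached through the ring carbon opposite the ring nitrogen. The double bond as drawn places O1 and C7 on one side of C6-C9, with the methyl group on the other side.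

At the acyl carbon, one bond to oxygen is exchanged for another: O5-C3 forms and O1-C3 breaks. Four bonds of the chain between the two oxygens change order as drawn. C6-O1 rises to a double bond and C9-C6 drops to a single bond, while C7-C9 rises to a double bond and O5-C7 drops to a single bond. The pyridine ring and the carbonyl oxygen on C3 take no part in these changes as drawn.

The product is an isomer of the reactant and again an enol ester: C6 is now a ketone carbon, and C7 bears the ester oxygen O5, with O5 and C6 on one side of the new double bond C7-C9.

Gas phase, electronic energies, barriers from the reactant at its lowest located minimum; the geometries come from B3LYP-D3(BJ)/def2-SVP. This step's barrier is 15.5 kcal/mol at B3LYP-D3(BJ)/def2-SVP and 17.4 kcal/mol at ωB97M-V/def2-TZVP: it moves by +1.9 kcal/mol. The class's own record, 160 steps computed alike: a median move of +1.8 kcal/mol, eight of ten from +1.0 kcal/mol to +2.9 kcal/mol: this step lies inside that span. In eight of ten or more of these steps the class's median, added to the barrier at B3LYP-D3(BJ)/def2-SVP, gave the barrier at ωB97M-V/def2-TZVP to within 1.1 kcal/mol: on a next step of the class computed alike allow for that much. This step's own sum, 17.3 kcal/mol, misses its barrier at ωB97M-V/def2-TZVP by 0.1 kcal/mol: within the allowance.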